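I start where the forecaster started. The forecaster thought of a three-atom dipole meeting an alkene that bears a nitro group. I write the pair down before I go on: partner A is `[CH2-:3][N+:2]#[C:1]CC`, which bears C1, N2 and C3, and partner B is `[CH2:8]=[C:5](C)[N+](=O)[O-]`, which bears C5 and C8. The labelled reaction is `CC[C:1]#[N+:2][CH2-:3].C[C:5]([N+](=O)[O-])=[CH2:8]>>CC[C:1]1=[N:2][CH2:3][C@:5](C)([N+](=O)[O-])[CH2:8]1`.

What can I read off the drawing? C1-C8 forms. C3-C5 forms. The product holds a five-membered ring. C5 carries a methyl group and the nitro group. C8 is a plain methylene end. C3 is the methylene end with the formal negative charge, and N2 has the formal positive charge.

Now the forecaster's chain of thought. The forecaster reasoned that the dipole would give electrons readily and that the nitroalkene would take them readily. It reasoned that the orbital gap between the two should therefore be small, so the barrier above the complex should be low. The forecaster judged C8 to be the receptive end of the alkene, since the nitro group was thought to pull charge out of the double bond. It expected the contact between C1 and C8 to be the short one at the saddle point. The forecaster thought C5 would be the poorer place to attack, so the contact between C3 and C5 should stay long. The forecaster argued that a low barrier with a strong release of energy ahead should put the transition state early.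

That is the forecast. I move on to the calculation, geometry to begin with. For the contact at the methylene end of partner B, the optimised saddle point has C1-C8 at 2.33 Å at the transition state. On that distance, the forecast of 2.20 Å for C1-C8 came out 0.13 Å too short, which counts as a hit. I commit to that and go to the other contact. The same structure shows C3-C5 at 2.86 Å. The forecast of 2.90 Å for C3-C5 came out 0.04 Å too long, which counts as a hit.

Next question: how high is the climb? I need a convention for energies, and I state it once: what follows is electronic energy at ωB97M-V/def2-TZVP on geometries from B3LYP-D3(BJ)/def2-SVP in the gas phase wherever nothing else is named, with each barrier counted from the complex of the two partners. The orbitals come in here, and the gap from the HOMO of partner A to the LUMO of partner B at B3LYP-D3(BJ)/def2-SVP, 2.8 eV, is smaller than the gap from the HOMO of partner B to the LUMO of partner A at B3LYP-D3(BJ)/def2-SVP, 8.0 eV. The climb itself comes out as a barrier of 3.5 kcal/mol in electronic energy above the complex of the two partners at ωB97M-V/def2-TZVP//B3LYP-D3(BJ)/def2-SVP in the gas phase. For this height, the blind forecast of 6.0 kcal/mol for the barrier in electronic energy above the complex of the two partners at ωB97M-V/def2-TZVP//B3LYP-D3(BJ)/def2-SVP in the gas phase came out 2.5 kcal/mol too high. At the other end of the path I find a reaction energy of -74.8 kcal/mol in electronic energy between the minima at the two ends of the path at ωB97M-V/def2-TZVP//B3LYP-D3(BJ)/def2-SVP in the gas phase.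

One question is left: where on the path does the saddle point stand? I need bond orders for that, and the bond orders are of Wiberg's kind, in the IAO basis, at B3LYP-D3(BJ)/def2-SVP. Bond by bond, C1-C8 has covered 21% of the way to its product bond order at the transition state, and C3-C5 has covered 9% of the way to its product bond order. Over both, the two forming bonds have made 15% of their change in bond order on average. As to the position of the saddle point, the blind forecast that the transition state would be early holds: this is an early transition state.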